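On the alkyne `[CH:9]#[C:2]C(C)(C)CC#N`, C9 is the terminal carbon and bears one hydrogen, while C2 is bonded to a carbon that bears two methyl groups and a methylene group, and that methylene group in turn bears the cyano group. The partner `[F:6][C:8][F:5]` is difluorocarbene: C8 bears F5 and F6, has no further substituent, and carries no formal charge. The reaction as drawn is `[F:6][C:8][F:5].CC(C)(CC#N)[C:2]#[CH:9]>>CC(C)(CC#N)[C:2]1=[CH:9][C@@:8]1([F:6])[F:5]`. The step drawn here, read from left to right, is an addition of a singlet carbene to an alkyne (a cyclopropene forms). The product `CC(C)(CC#N)[C:2]1=[CH:9][C:8]1([F:6])[F:5]` contains a three-membered ring. Two bonds are new on the product side, C8-C9 and C8-C2, and each joins the carbene carbon to one carbon of the former alkyne. C9-C2 is drawn as a triple bond in the alkyne and as a double bond in the product, where it is the ring's double bond. No pair of atoms bonded on the left side is separated on the right side. In the product, C8 is a ring carbon bearing F5 and F6, C9 bears its one hydrogen, and C2 bears the open chain that ends in the cyano group.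
A reaction energy is the difference between the separate, relaxed molecules of the two sides; the geometries come from B3LYP-D3(BJ)/def2-SVP and stay the same at both levels; the energies are electronic, in the gas phase. This step's reaction energy is -53.5 kcal/mol at B3LYP/def2-SVP and -57.1 kcal/mol at B3LYP-D3(BJ)/def2-SVP; the shift is -3.6 kcal/mol. Over 239 counted steps of this class, the median shift is -4.7 kcal/mol and eight of ten fall between -7.8 kcal/mol and -3.3 kcal/mol; among those counted, this step lies inside that span. Given a further step of the class, the reaction energy at B3LYP-D3(BJ)/def2-SVP is estimated as the one at B3LYP/def2-SVP less 4.7 kcal/mol, with a margin of 3.1 kcal/mol, as far as that span reaches from the median; what the margin covers is the shift's spread among the counted steps, not the error of either level. Worked on this step, -53.5 kcal/mol less 4.7 kcal/mol makes -58.2 kcal/mol, against -57.1 kcal/mol at B3LYP-D3(BJ)/def2-SVP; 1.1 kcal/mol apart, inside the margin. B3LYP-D3(BJ)/def2-SVP puts this step's reaction energy too low: on the same geometries ωB97M-V/def2-TZVP gives -50.3 kcal/mol.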